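Which groups sit on or next to the reacting atoms in `CC(=O)[C:5]#[N+:8][O-:3].CC(C)(Br)[CH:7]=[O:2]>>CC(=O)[C:5]1=[N:8][O:3][C@H:7](C(C)(C)Br)[O:2]1`? As drawn, from left to right, this step is a 1,3-dipolar cycloaddition of a nitrile oxide to a carbonyl group.

What does each molecule bring? The first molecule, `CC(=O)[C:5]#[N+:8][O-:3]`, holds a chain of three reacting atoms. C5 is joined to N8 by a triple bond, N8 carries a formal positive charge, and O3, joined to N8 by a single bond, carries a formal negative charge. An acetyl group sits on C5, and the carbonyl group of that acetyl stands outside the list of bonds that change.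

The second molecule, `CC(C)(Br)[CH:7]=[O:2]`, is an aldehyde. Its carbonyl carbon C7 bears one hydrogen and is double-bonded to O2. Next to C7 stands a carbon that bears two methyl groups and a bromine atom.

Which bonds change? Two bonds form, both between the molecules: C5-O2 joins the nitrile carbon to the aldehyde oxygen, and O3-C7 joins the oxide oxygen to the aldehyde carbon. C5-N8, a triple bond as drawn, is a double bond in the product. O2-C7 drops to a single bond.

What is new in the product, `CC(=O)[C:5]1=[N:8][O:3][C@H:7](C(C)(C)Br)[O:2]1`? The two new bonds close a five-membered ring. C5 now bears O2 beside its acetyl group and its double bond to N8. C7 now bears the two ring oxygens, O2 and O3, beside its hydrogen and the bromine-bearing carbon, and it is drawn as a stereocentre. The formal charges on N8 and O3 are gone.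

Counted from the separated molecules: electronic energies, gas phase, geometries from B3LYP-D3(BJ)/def2-SVP throughout. From B3LYP-D3(BJ)/def2-SVP to ωB97M-V/def2-TZVP this step's barrier goes from 7.1 kcal/mol to 9.9 kcal/mol: by +2.8 kcal/mol. The class's own record, 42 steps computed alike: a median move of +2.0 kcal/mol, eight of ten from +1.5 kcal/mol to +2.7 kcal/mol: this step lies over the upper end of that span. A next step of this class computed alike: its barrier at B3LYP-D3(BJ)/def2-SVP plus the class's median, give or take 0.7 kcal/mol, is what to expect at ωB97M-V/def2-TZVP: it held in eight of ten or more of these steps. On this step itself 7.1 kcal/mol with the median added gives 9.1 kcal/mol, 0.8 kcal/mol from the 9.9 kcal/mol at ωB97M-V/def2-TZVP: outside that allowance; with nothing added the two barriers lie 2.8 kcal/mol apart; this step is one of the 42 steps counted.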